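Bonds in `[CH:4]#[N+:2][CH2-:8].CS[CH:7]=[CH2:5]>>CS[C@H:7]1[CH:4]=[N:2][CH2:8][CH2:5]1`: C4-C7 and C8-C5 form, and nothing breaks outright.

The step drawn here, read from left to right, is a 1,3-dipolar cycloaddition of a nitrile ylide to an alkene.

The nitrile ylide `[CH:4]#[N+:2][CH2-:8]` is a three-atom chain: C4 is a terminal carbon with one hydrogen, triple-bonded to N2, which carries the formal positive charge, and N2 is singly bonded to C8, a methylene end with the formal negative charge. The alkene `[CH2:5]=[CH:7]SC` is methyl vinyl sulfide: C7 bears the sulfur and its methyl group, and C5 is the methylene end of the double bond. C7-C5 drops to a single bond. The product `CS[C@H:7]1[CH:4]=[N:2][CH2:8][CH2:5]1` is a neutral five-membered ring of C4, N2, C8, C5 and C7, with a double bond between N2 and C4. C7 is a stereocentre, drawn as one enantiomer.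

No structure was relaxed in a solvent model: each such model acts on the gas-phase geometries as they are; the zero of every barrier is the separated molecules; one level serves throughout, B3LYP-D3(BJ)/def2-SVP, and the energies are electronic. From the gas phase to a conductor-like polarizable continuum model of acetonitrile this step's barrier goes from 7.3 kcal/mol to 9.2 kcal/mol; the shift with the change of medium is +1.9 kcal/mol. Looking at all 166 counted steps of this class, eight of ten shifts lie from +0.8 kcal/mol to +2.7 kcal/mol, around a median of +1.8 kcal/mol; this step is one of the counted; it lies within that span. Where a further step of this class comes in, its barrier in the gas phase plus 1.8 kcal/mol stands for the one in the conductor-like model of acetonitrile; the margin on that is 1.0 kcal/mol (so far does the span reach from its median); the margin is on the shift alone, not on how true the continuum model is; at 1.0 kcal/mol the margin is over half of the median's 1.8 kcal/mol: the rule says which way the barrier shifts rather than how far. Carried out on this step, the rule gives 7.3 kcal/mol plus 1.8 kcal/mol, that is 9.1 kcal/mol; in the conductor-like model of acetonitrile the calculation finds 9.2 kcal/mol; the two lie 0.1 kcal/mol apart, inside the margin; without the 1.8 kcal/mol of the rule the gap is 1.9 kcal/mol.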